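As drawn, `Clc1cccc([C@H:5]([O:8][CH:9]=[CH2:2])[CH:4]=[CH2:7])c1` is an allyl vinyl ether. C5 carries three things: the meta-chlorophenyl ring, the ether oxygen O8 and the vinyl group made of C4 and C7. O8 in turn bears a second vinyl group, C9 and C2. To reach `Clc1cccc(/[CH:5]=[CH:4]\[CH2:7][CH2:2][CH:9]=[O:8])c1`, C2-C7 forms and O8-C5 breaks. In the drawn structures C9-O8 rises to a double bond, as does C5-C4, while C2-C9 drops to a single bond, and so does C4-C7. The product is an aldehyde whose new alkene is joined to the aryl ring, with ring and chain on the same side of that alkene. The reacting atoms form a ring of six atoms at the transition state, in a chair shape.

From the structures alone, the forecaster reasoned that the aryl group on C5 should stabilise the character developing at that carbon as its bond to oxygen gives way, and that this should bring the barrier under that of an unsubstituted allyl vinyl ether. It reasoned further that the cis alkene would force the aryl group into a pseudo-axial place in the chair, which should give back part of that benefit. The meta chlorine was expected to weaken the aryl effect only slightly. For the reaction energy, the forecaster argued that a strong carbonyl double bond and a new carbon-carbon single bond would replace a carbon-oxygen single bond and a carbon-carbon double bond, so that the step should release energy. It expected the conjugation of the new alkene with the ring to add to this, though reduced by a twist of the cis styrene.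

A convention comes before any number: what follows is electronic energy at ωB97M-V/def2-TZVP on geometries from B3LYP-D3(BJ)/def2-SVP in the gas phase wherever nothing else is named, with each barrier counted from the reactant at its lowest located minimum. For this saddle point the calculation finds a barrier in electronic energy above the reactant at its lowest located minimum at ωB97M-V/def2-TZVP//B3LYP-D3(BJ)/def2-SVP in the gas phase that comes to 32.0 kcal/mol. On the height of the climb, the blind forecast of 26.0 kcal/mol for the barrier in electronic energy above the reactant at its lowest located minimum at ωB97M-V/def2-TZVP//B3LYP-D3(BJ)/def2-SVP in the gas phase lies 6.0 kcal/mol under the calculated value. The two sides of the step are separated by a reaction energy in electronic energy between the separate, relaxed molecules of the two sides at ωB97M-V/def2-TZVP//B3LYP-D3(BJ)/def2-SVP in the gas phase that comes to -17.9 kcal/mol. The blind forecast of -20.0 kcal/mol for the reaction energy in electronic energy between the separate, relaxed molecules of the two sides at ωB97M-V/def2-TZVP//B3LYP-D3(BJ)/def2-SVP in the gas phase lies 2.1 kcal/mol under the calculated value.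

The same saddle point can be quoted in other kinds of energy. Starting with the vibrational ground level, going from electronic energy to electronic energy with zero-point energy at B3LYP-D3(BJ)/def2-SVP in the gas phase lowers the barrier, counted from the reactant at its lowest located minimum, by 1.1 kcal/mol. With thermal terms included, going from electronic energy to enthalpy at B3LYP-D3(BJ)/def2-SVP in the gas phase lowers the barrier, counted from the reactant at its lowest located minimum, by 1.6 kcal/mol. The next kind yields a barrier in free energy (harmonic, 1 atm) above the reactant at its lowest located minimum at ωB97M-V/def2-TZVP//B3LYP-D3(BJ)/def2-SVP in the gas phase that comes to 31.9 kcal/mol. The treatment of low modes after Grimme places the entropy of each vibration between that of a harmonic oscillator and that of a free rotor, closer to the rotor the softer the vibration is, while zero-point energy and enthalpy stay harmonic. With it one obtains a barrier in free energy (low modes after Grimme, 1 atm) above the reactant at its lowest located minimum at ωB97M-V/def2-TZVP//B3LYP-D3(BJ)/def2-SVP in the gas phase that comes to 31.6 kcal/mol. Changing the standard state as well leaves a barrier in free energy (low modes after Grimme, 1 M) above the reactant at its lowest located minimum at ωB97M-V/def2-TZVP//B3LYP-D3(BJ)/def2-SVP in the gas phase that comes to 31.6 kcal/mol.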